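Start with the drawing and look at what sits on and next to the reacting atoms: `CC(=O)OC[C:9]1=[CH:11][CH:7]=[C:2](C)[CH2:1][CH2:6]1.[CH:5]#[CH:12]>>CC(=O)OC[c:9]1[cH:11][cH:7][c:2](C)[cH:1][cH:6]1.[CH2:5]=[CH2:12]`. The step drawn here, read from left to right, is a transfer of two hydrogens from a cyclohexadiene to an alkyne, drawn as one step. Which atoms give up hydrogen, then? You want C1 and C6, the two neighbouring methylene groups of the six-membered ring in `CC(=O)OC[C:9]1=[CH:11][CH:7]=[C:2](C)[CH2:1][CH2:6]1`. Each bears two hydrogens and no other group. C1 is bonded to C2, which carries a methyl group. C6 is bonded to C9, which carries the acetoxymethyl group, and the ring's drawn double bonds are C9-C11 and C7-C2. And the partner? `[CH:5]#[CH:12]` is acetylene, with one hydrogen on each of C5 and C12. Now follow the hydrogens: H1 leaves C1 and H6 leaves C6, so the C1-H1 and C6-H6 bonds break. C5-H1 and C12-H6 form. The triple bond C5-C12 becomes a double bond. In the ring, C1-C6, C1-C2, C6-C9 and C11-C7 gain double-bond character, while C9-C11 and C7-C2 lose theirs. What is new at the end? You have a benzene ring in which C1 and C6 bear one hydrogen each, and ethene, in which C5 and C12 bear two each. The geometries come from B3LYP-D3(BJ)/def2-SVP; the barriers, electronic energies in the gas phase, count from the separated molecules. At B3LYP/def2-SVP this step's barrier is 27.3 kcal/mol, at B3LYP-D3(BJ)/def2-SVP 21.6 kcal/mol: a move by -5.7 kcal/mol. Computed alike, 46 steps of its class show a median move of -5.3 kcal/mol; eight of ten moves range from -6.9 kcal/mol to -4.4 kcal/mol: this step lies inside that span. The class's median added to the barrier at B3LYP/def2-SVP estimates the barrier at B3LYP-D3(BJ)/def2-SVP for a next step computed alike, 1.6 kcal/mol being the allowance: in eight of ten cases or more a counted step stayed within the allowance. On this step itself the barrier at B3LYP/def2-SVP lies 5.7 kcal/mol from the one at B3LYP-D3(BJ)/def2-SVP; the median added brings it to 22.0 kcal/mol, 0.4 kcal/mol away: within the allowance. The 46 steps counted include this step. On the same geometries the more reliable ωB97M-V/def2-TZVP gives this step a barrier of 33.4 kcal/mol.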